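We put the ring of atoms in which the bonds change on the board before anything else, and beside it the reaction as drawn: `C/[N:8]=[N+:5](\C)[N-:3]C.COC(=O)[CH:4]=[CH2:1]>>COC(=O)[C@@H:4]1[N:3](C)[N:5](C)[N:8](C)[CH2:1]1`. At the saddle point N3, N5, N8, C1 and C4 are the reacting atoms, and they form a ring of five atoms; the saddle point is exo, with the ester carbonyl group s-trans to the reacting double bond beside it. As drawn, from left to right, this step is a 1,3-dipolar cycloaddition of an azimine to an alkene.

Let us read the structures slowly. On the left, N8 carries a methyl group and a double bond to N5; N5 carries a methyl group and the formal positive charge; N3 carries a methyl group and the formal negative charge. The other molecule has its ester group on C4, and C1 is the methylene end of its double bond. On the right, N8 is joined to C1 and N3 to C4, so two bonds form: N8-C1 and N3-C4. C1-C4 drops to a single bond, and N8-N5 drops to a single bond. The three nitrogens on the right carry no formal charge.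

We have one set of geometries for all of this. The saddle point and the minima on both sides are optimised at B3LYP-D3(BJ)/def2-SVP, and every other level we use is a single point on those geometries. That leaves us with open questions. How high is the barrier at the geometry's own level? What does each of the other levels do to it? And how large is the reaction energy at each level?

For the numbers on this board, the level is B3LYP-D3(BJ)/def2-SVP in the gas phase and the energies are given in electronic energy, unless something else is named; a barrier is counted from the separated molecules. We take the shifts before the barriers, and we start with the two levels that share the basis set of the geometry's own level. Set against B3LYP-D3(BJ)/def2-SVP, B3LYP/def2-SVP//B3LYP-D3(BJ)/def2-SVP raises the barrier, counted from the separated molecules, by 8.7 kcal/mol, both in electronic energy in the gas phase. The second of these carries a different functional. Set against B3LYP-D3(BJ)/def2-SVP, ωB97X-D/def2-SVP//B3LYP-D3(BJ)/def2-SVP raises the barrier, counted from the separated molecules, by 2.8 kcal/mol, both in electronic energy in the gas phase. Now we turn to the two levels with the other basis set, one functional after the other. Set against B3LYP-D3(BJ)/def2-SVP, M06-2X/def2-TZVP//B3LYP-D3(BJ)/def2-SVP raises the barrier, counted from the separated molecules, by 5.0 kcal/mol, both in electronic energy in the gas phase. Set against B3LYP-D3(BJ)/def2-SVP, ωB97M-V/def2-TZVP//B3LYP-D3(BJ)/def2-SVP raises the barrier, counted from the separated molecules, by 5.4 kcal/mol, both in electronic energy in the gas phase.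

Now we write the barriers themselves in a column, in the same order. Our starting entry is a 13.5 kcal/mol barrier in electronic energy above the separated molecules at B3LYP-D3(BJ)/def2-SVP in the gas phase. Beneath it we write a 22.3 kcal/mol barrier in electronic energy above the separated molecules at B3LYP/def2-SVP//B3LYP-D3(BJ)/def2-SVP in the gas phase. Next comes a 16.3 kcal/mol barrier in electronic energy above the separated molecules at ωB97X-D/def2-SVP//B3LYP-D3(BJ)/def2-SVP in the gas phase. The other basis set opens with an 18.5 kcal/mol barrier in electronic energy above the separated molecules at M06-2X/def2-TZVP//B3LYP-D3(BJ)/def2-SVP in the gas phase. The column closes with an 18.9 kcal/mol barrier in electronic energy above the separated molecules at ωB97M-V/def2-TZVP//B3LYP-D3(BJ)/def2-SVP in the gas phase.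

Now the reaction energies, in a second column and again in that order. We begin at the geometry's own level, with a -31.5 kcal/mol reaction energy in electronic energy between the separate, relaxed molecules of the two sides at B3LYP-D3(BJ)/def2-SVP in the gas phase. Beneath it stands a -23.2 kcal/mol reaction energy in electronic energy between the separate, relaxed molecules of the two sides at B3LYP/def2-SVP//B3LYP-D3(BJ)/def2-SVP in the gas phase. The next entry is a -39.8 kcal/mol reaction energy in electronic energy between the separate, relaxed molecules of the two sides at ωB97X-D/def2-SVP//B3LYP-D3(BJ)/def2-SVP in the gas phase. Then we write a -32.8 kcal/mol reaction energy in electronic energy between the separate, relaxed molecules of the two sides at M06-2X/def2-TZVP//B3LYP-D3(BJ)/def2-SVP in the gas phase. The final entry on the board is a -34.4 kcal/mol reaction energy in electronic energy between the separate, relaxed molecules of the two sides at ωB97M-V/def2-TZVP//B3LYP-D3(BJ)/def2-SVP in the gas phase.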